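How high is the barrier for this step, and how long are the two breaking bonds at its transition state?

Let us begin with what the forecaster could see, and what it could not. It saw the structures and the bonds that change, and it saw no number of the calculation. Look at the reaction as it was drawn: `CC(C)[N@@H+:8](Cc1nnc(-c2ccccc2-c2ccccc2)s1)[C@@:7](Oc1ccccc1)(OC(C)(C)C)[O-:3].[nH:2]1cccc[c:9]1=[O:11]>>c1cc(-c2ccccc2-c2sc(C[N:8](C(C)C)[C@@:7](OC(C)(C)C)([OH:3])Oc3ccccc3)nn2)ccc1.[OH:11][c:9]1[n:2]cccc1`

Now read the left side with care. In the substrate, N8 carries H8 and a formal positive charge. C7 carries O3 with a formal negative charge, together with a phenoxy group and a tert-butoxy group. In the pyridone, N2 carries H2, and O11 is the carbonyl oxygen on C9. On the right side, the former H2 sits on O3 and the former H8 sits on O11. Two bonds form, O3-H2 and H8-O11, and two break, N8-H8 and N2-H2.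

In kind, the step is a proton relay by way of 2-pyridone which converts a zwitterionic tetrahedral adduct into the neutral form.

From this drawing, the forecaster reasoned that the substrate would be badly unstabilized in the gas phase. It reasoned that removing this charge separation would release far more energy than tautomerizing the pyridone would cost. The forecaster concluded that the step should be strongly downhill and should have an early, low barrier. The forecaster thought O3 the strongest base present, and it judged N8 quite acidic. The forecaster pictured H2 moving toward O3 while H8 would only begin to leave N8. It expected the N2-H2 distance to be clearly stretched and the N8-H8 distance to be moderately stretched. The forecaster judged that the hydrogen motions would add little free-energy penalty, so the barrier should be small.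

With that reasoning in hand, we can turn to the calculation.

Coordinates and energies were computed with OrbMol v2, which is a neural network potential. Gas-phase free energy (low modes after Grimme, 298 K, 1 atm) is meant, measured from the path's first minimum; at the start of the path the molecules form a single complex.

For the overall step, the calculation finds a reaction energy of -0.4 kcal/mol between the minima at either end, where the products remain together as one complex. At this level, and measured between these complexes, the step is less downhill than the forecaster expected. You asked about the height, so look next at the saddle point, which comes out with a barrier of 2.8 kcal/mol. The blind forecast of 3.0 kcal/mol for the barrier lay 0.2 kcal/mol too high. The barrier is counted from one conformer and arrangement of the partners, and a lower one may exist.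

Next come the two bonds that form. For the new bond to O3, the computed structure has O3-H2 at 1.14 Å at the saddle beside O3-H2 measuring 0.99 Å at the path's end. For the new bond to O11, it has H8-O11 at 1.45 Å at the saddle point beside H8-O11 of length 1.00 Å at the product end of the path. Compare the two at the saddle point: H8-O11 at the saddle point, 1.45 Å, is longer than O3-H2, 1.14 Å.

A second measure helps here. Bond orders are Wiberg's, taken from GFN2-xTB. The two forming bonds show a bond order of 0.51 for O3-H2 at the transition state and a bond order of 0.21 for H8-O11. The two breaking bonds show a bond order of 0.67 for N8-H8 and a bond order of 0.35 for N2-H2. Among the bonds between heavy atoms, the computed structure has a bond order of 1.14 for C7-O3, a bond order of 0.80 for N8-C7 and a bond order of 1.37 for O11-C9.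

That brings us to the second half of your question, the two breaking bonds. On the substrate's side, the computation finds N8-H8 of length 1.05 Å at the path's start and an N8-H8 distance of 1.11 Å at the transition state. The guess of 1.18 Å for N8-H8 turned out 0.07 Å too long. On the pyridone's side, it has N2-H2 of length 1.04 Å at the reactant end and an N2-H2 distance of 1.36 Å in the transition state. The guess of 1.30 Å for N2-H2 proved 0.06 Å too short. The potential mimics ωB97M-V in def2-TZVPD. The energy of the saddle point was lowered by three tenths of a kcal/mol, a correction fitted to DFT on similar steps.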